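`C[C@H](C(F)F)[c:3]1[n:8][s:4][c:6](=O)[o:1]1>>C[C@H](C(F)F)[C:3]#[N+:8][S-:4].O=[C:6]=[O:1]`

`COC(OC)[C@H](C)[c:3]1[n:8][s:4][c:6](=O)[o:1]1>>COC(OC)[C@H](C)[C:3]#[N+:8][S-:4].O=[C:6]=[O:1]`

As drawn, from left to right, either reaction is a loss of carbon dioxide from a 1,3,4-oxathiazol-2-one to a nitrile sulfide.

The difluoromethyl member and the dimethoxymethyl member share one five-membered ring, built from one oxygen, one sulfur, one nitrogen and two carbons, with a carbonyl oxygen outside the ring. Going round it, O1 is bonded to C3, C3 to N8, N8 to S4, S4 to C6, and C6 to O1; C6 carries the carbonyl oxygen. In both reactions the bonds C3-O1 and S4-C6 break, and no bond forms between atoms that were unbonded in the reactant. The ring thus opens into two products. One is carbon dioxide, made up of C6, O1 and the carbonyl oxygen, with C6-O1 drawn as a double bond. The other is an open chain in which C3-N8 is drawn as a triple bond, with a formal positive charge on N8 and a formal negative charge on S4. C3 carries the side chain, whose attached carbon bears a hydrogen, a methyl group and the one group that is changed: difluoromethyl in the difluoromethyl member, dimethoxymethyl in the dimethoxymethyl member. That group therefore sits further off, one carbon away from the atom next to C3, and it stays on the chain in the product.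

No structure is optimised anew for the other kind of energy: geometries and harmonic frequencies are those of B3LYP-D3(BJ)/def2-SVP; two barriers that lie 1.0 kcal/mol or less apart count as too close to call; the numbers compared are barriers at B3LYP-D3(BJ)/def2-SVP in the gas phase; for either member a barrier is the height above the reactant at its lowest located minimum; zero-point-corrected means that the zero-point energy of the harmonic vibrations is added to the electronic energy.

The difluoromethyl member comes to a barrier of 33.1 kcal/mol in electronic energy, the dimethoxymethyl member to one of 31.0 kcal/mol; the gap is 2.1 kcal/mol, and the lower barrier is the dimethoxymethyl member's.

The barriers in the zero-point-corrected energy are 31.0 kcal/mol for the difluoromethyl member and 29.0 kcal/mol for the dimethoxymethyl member: the two lie 2.0 kcal/mol apart, and the dimethoxymethyl member has the lower barrier.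

The barriers move by -2.1 kcal/mol for the difluoromethyl member and by -2.0 kcal/mol for the dimethoxymethyl member between electronic energy and the zero-point-corrected energy; the gap between the two, counted as the dimethoxymethyl member's barrier less the difluoromethyl member's, changes from -2.1 kcal/mol to -2.0 kcal/mol, by 0.1 kcal/mol.

With 189 pairs of 157 reactions of this class counted, a single barrier moves by a median of 2.1 kcal/mol, the gap of a pair by a median of 0.1 kcal/mol, signs left aside; eight of ten gaps keep within 0.1 kcal/mol; among the 73 pairs with a called gap in electronic energy the order is the same in the zero-point-corrected energy for 69, the other way round for none and too close to call for 4; this pair is among those counted.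

For a further pair of this class, carry the gap over from electronic energy to the zero-point-corrected energy unchanged and allow 0.1 kcal/mol, which covers eight cases of ten; a barrier by itself moves by 2.1 kcal/mol in the median, at least twice as far as a gap (0.1 kcal/mol); how true the harmonic treatment is lies outside these numbers.

For this pair the gap's move is 0.1 kcal/mol: within the 0.1 kcal/mol of eight in ten; the dimethoxymethyl member has the lower barrier in electronic energy and in the zero-point-corrected energy alike: the order holds.

How often such an estimate holds was counted on some computed cases of the class; for further cases it may hold less often.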